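Look at what sits where in the drawn reaction: `FC(F)(F)[C:7]([CH:6]=[C:10]=[O:8])=[O:1].Fc1ccc([CH:4]=[O:9])cc1>>Fc1ccc([C@H:4]2[O:1][C:7](C(F)(F)F)=[CH:6][C:10](=[O:8])[O:9]2)cc1`. The acyl carbon C7 carries the trifluoromethyl group here, and in the other ketene of the pair, `C[C:7](=[O:1])[CH:6]=[C:10]=[O:8]`, the same carbon carries a methyl group. The aldehyde, `[O:9]=[CH:4]c1ccc(F)cc1`, stays the same in both. The product, `[O:8]=[C:10]1[CH:6]=[C:7](C(F)(F)F)[O:1][C@H:4](c2ccc(F)cc2)[O:9]1`, is a six-membered ring. Two bonds form, O1-C4 and C10-O9, and C7 is in neither of them. C7 is bonded directly to O1, so the varied group sits right beside one of the new bonds, and C10 is reached from C7 through C6.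

The forecaster pictured the aldehyde oxygen O9 attacking the ketene carbon C10 as the main event. It reasoned that a methyl group on C7 would make C10 a little less electrophilic. It reasoned that a trifluoromethyl group would pull density out of the system and make C10 markedly more electrophilic. It argued that the weaker donor power of O1 should matter little, because O1-C4 would be the lagging bond. The forecaster expected the trifluoromethyl member to have the lower barrier by a moderate margin.

Unless something else is named, an energy here is an electronic energy at ωB97M-V/def2-TZVP on geometries from B3LYP-D3(BJ)/def2-SVP in the gas phase, and a barrier is counted from the separated molecules. The blind forecast that the trifluoromethyl member would have the lower barrier holds: the barrier in electronic energy above the separated molecules at ωB97M-V/def2-TZVP//B3LYP-D3(BJ)/def2-SVP in the gas phase for the trifluoromethyl member, 1.6 kcal/mol, is lower than that for the methyl member, 3.6 kcal/mol. As for the size of the difference, the blind forecast of 3.0 kcal/mol for the gap by which the trifluoromethyl member would lie below the other, both barriers taken in electronic energy above the separated molecules at ωB97M-V/def2-TZVP//B3LYP-D3(BJ)/def2-SVP in the gas phase, came out 1.0 kcal/mol too large, which counts as a hit. The barrier in electronic energy above the separated molecules at ωB97M-V/def2-TZVP//B3LYP-D3(BJ)/def2-SVP in the gas phase of the methyl member lies 2.0 kcal/mol above that of the trifluoromethyl member.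

Now for the transition states of the two members. The bond orders are of Wiberg's kind, in the IAO basis, at B3LYP-D3(BJ)/def2-SVP. The transition state is early in both members.

Take O1-C4 now, the new bond at the atom beside C7. O1-C4 at the transition state of the methyl member, 2.28 Å, is shorter than that bond at the transition state of the trifluoromethyl member, 2.39 Å. By bond order, O1-C4 has covered 8% of the way to its product bond order at the transition state of the trifluoromethyl member, and O1-C4 has covered 13% of the way to its product bond order at the transition state of the methyl member.

Then comes C10-O9, the other new bond, at the ketene carbon. The two members are about the same in the C10-O9 distance and the share of its change in bond order that C10-O9 has made, all at the transition state.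

Each member also has its own two bonds to set against each other. Inside the trifluoromethyl member, O1-C4 at the transition state of the trifluoromethyl member, 2.39 Å, is longer than C10-O9, 2.00 Å, and C10-O9 is further along than O1-C4 at the transition state of the trifluoromethyl member. Inside the methyl member, C10-O9 at the transition state of the methyl member, 2.02 Å, is shorter than O1-C4, 2.28 Å.

The step ends at the ring products. The trifluoromethyl member comes to a reaction energy for the trifluoromethyl member of -26.4 kcal/mol in electronic energy between the separate, relaxed molecules of the two sides at ωB97M-V/def2-TZVP//B3LYP-D3(BJ)/def2-SVP in the gas phase. The methyl member comes to a reaction energy for the methyl member of -27.4 kcal/mol in electronic energy between the separate, relaxed molecules of the two sides at ωB97M-V/def2-TZVP//B3LYP-D3(BJ)/def2-SVP in the gas phase.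

Does the O1-C4 distance at the transition state go along with the barrier here?

In this pair the lower barrier in electronic energy above the separated molecules at ωB97M-V/def2-TZVP//B3LYP-D3(BJ)/def2-SVP in the gas phase goes with the longer O1-C4 distance at the transition state.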